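The bonds to be made and broken are read from the reaction as drawn, `CC(=O)[C:9]#[N+:3][S-:1].CCN(C)[C:4]#[N:5]>>CCN(C)[c:4]1[s:1][n:3][c:9](C(C)=O)[n:5]1`: C9-N5 and S1-C4 form, and no connection between two atoms is broken. As drawn, from left to right, this step is a 1,3-dipolar cycloaddition of a nitrile sulfide to a nitrile.

On the left stands the nitrile sulfide, `CC(=O)[C:9]#[N+:3][S-:1]`, a chain of S1, N3 and C9, with the formal negative charge on S1, the formal positive charge on N3 and a triple bond C9-N3. Its partner, the nitrile `CCN(C)[C:4]#[N:5]`, has a triple bond N5-C4. C9 carries an acetyl group. C4 carries a nitrogen with an ethyl and a methyl group, and N5 is the bare end of the nitrile. The product `CCN(C)[c:4]1[s:1][n:3][c:9](C(C)=O)[n:5]1` is a neutral thiadiazole, a five-membered ring with one sulfur atom and two nitrogen atoms. The new bond C9-N5 joins the acetyl-bearing carbon of one reactant to the terminal nitrogen of the other, and the new bond S1-C4 joins the sulfur end to the carbon that bears the amino nitrogen. C9-N3 and N5-C4, drawn triple among the reactants, stand as ring bonds in the product, with the formal charges gone from S1 and N3.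

A reaction energy is the difference between the separate, relaxed molecules of the two sides; all energies are electronic energies in the gas phase; both levels are run on one set of geometries, from B3LYP-D3(BJ)/def2-SVP. At B3LYP/def2-SVP this step's reaction energy is -55.8 kcal/mol; at B3LYP-D3(BJ)/def2-SVP it is -63.3 kcal/mol; the shift is -7.5 kcal/mol. In this class, with 61 steps counted, the median shift is -7.0 kcal/mol and eight of ten fall between -7.8 kcal/mol and -5.9 kcal/mol; this step is among those counted and lies inside that span. For a further step in this class, the reaction energy at B3LYP-D3(BJ)/def2-SVP is estimated as the one at B3LYP/def2-SVP less 7.0 kcal/mol, allowing 1.1 kcal/mol, as far as that span reaches from the median; it is the shift's spread that the margin measures: how near either level comes to the true value is another matter. Applied to this step, the rule turns -55.8 kcal/mol into -62.8 kcal/mol (less 7.0 kcal/mol), against -63.3 kcal/mol at B3LYP-D3(BJ)/def2-SVP; the difference, 0.5 kcal/mol, is inside the margin.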